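Study notes on one step, drawn in full: `CO[C:6]([CH:3]=[CH2:9])=[CH2:2].O=C1C=C(Cl)C(=O)[CH:8]=[CH:4]1>>CO[C:6]1=[CH:3][CH2:9][C@@H:4]2C(=O)C=C(Cl)C(=O)[C@@H:8]2[CH2:2]1`.

On seeing these two molecules the forecaster thought that a quinone ring carrying two carbonyl groups and a chlorine would be strongly electron-poor and that the methoxy group would make the diene electron-rich. It reasoned that this pairing would keep the barrier low.

As drawn, from left to right, this step is a Diels-Alder reaction. Partner A is `[CH2:9]=[CH:3][C:6](=[CH2:2])OC`, which bears C2, C3, C6 and C9, and partner B is `O=C1[CH:4]=[CH:8]C(=O)C(Cl)=C1`, which bears C4 and C8.

Reading the drawing: C6 carries the methoxy group and C2 is bonded to C6. C4 and C8 are the two ends of the ring double bond without the chlorine, which stands on the other carbon-carbon double bond of that ring. Two bonds must form, C9-C4 and C2-C8, and a new ring of six atoms closes. In the same step C3-C6 rises to a double bond, while C9-C3, C6-C2 and C4-C8 each drop to a single bond.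

The forecaster reasoned that the methoxy group would place the largest share of electron density on the terminus C2. C2 should then reach toward C8 first, so C2-C8 should be short at the transition state. C9-C4 should lag well behind and stay long. It reasoned that the chlorine would polarize the accepting double bond further and sharpen this imbalance. The forecaster judged that a strongly exothermic and polar step would have an early transition state with its bonds still long.

On to the calculation, geometry to begin with. The path runs in one stage. The saddle point has the exo shape, the reacting atoms form a ring of six atoms, and it carries a single imaginary frequency of 440i cm-1. Of the stretching of the two forming bonds in the imaginary mode, C9-C4 makes up 50%, and of the stretching of the two forming bonds in the imaginary mode, C2-C8 makes up 50%.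

Now the two distances. The optimised structure has C9-C4 at 2.27 Å at the transition state. The forecast of 2.52 Å for C9-C4 was 0.25 Å too long. At the other new bond stands C2-C8 at 2.18 Å. The forecast of 2.12 Å for C2-C8 was 0.06 Å too short, which counts as a hit. Where the ring has closed, the calculation has C9-C4 at 1.53 Å at the product end of the path and C2-C8 at 1.54 Å.

Bond orders are Wiberg bond orders in the IAO basis and charges are IAO charges, at B3LYP-D3(BJ)/def2-SVP. The two new bonds show a bond order of 0.33 for C9-C4 at the transition state and a bond order of 0.39 for C2-C8. The diene frame shows a bond order of 1.31 for C3-C6, a bond order of 1.53 for C9-C3 and a bond order of 1.38 for C6-C2. The old double bond of partner B shows a bond order of 1.38 for C4-C8. C9-C4 stands at 33% of its change in bond order, and C2-C8 stands at 40% of its change in bond order. On average the two forming bonds stand at 37% of their change in bond order, and the structure has a synchronicity of 0.91 at the transition state. The blind forecast that the transition state would be early holds: the saddle point is early.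

What has moved between the partners by this point? Partner A has given up 0.21 e of charge at the transition state, and partner B has taken up 0.21 e of charge at the transition state. The frontier orbitals come next. Partner A has the HOMO of partner A at -6.0 eV at B3LYP-D3(BJ)/def2-SVP and the LUMO of partner A at -0.8 eV at B3LYP-D3(BJ)/def2-SVP. Partner B has the HOMO of partner B at -7.7 eV at B3LYP-D3(BJ)/def2-SVP and the LUMO of partner B at -3.9 eV at B3LYP-D3(BJ)/def2-SVP. Across the two partners, the gap from the HOMO of partner A to the LUMO of partner B at B3LYP-D3(BJ)/def2-SVP, 2.2 eV, is smaller than the gap from the HOMO of partner B to the LUMO of partner A at B3LYP-D3(BJ)/def2-SVP, 7.0 eV.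

Now the energies. What follows is electronic energy at ωB97M-V/def2-TZVP on geometries from B3LYP-D3(BJ)/def2-SVP in the gas phase wherever nothing else is named, with each barrier counted from the separated molecules. Getting each partner into its saddle-point shape has a price: the electronic distortion energy of partner B at B3LYP-D3(BJ)/def2-SVP in the gas phase, 10.5 kcal/mol, is smaller than that of partner A, 21.0 kcal/mol. Once distorted, the two partners meet with an electronic interaction energy of -21.8 kcal/mol between the two distorted partners at the transition state at B3LYP-D3(BJ)/def2-SVP in the gas phase. Over the whole step, the calculation gives a reaction energy of -45.6 kcal/mol in electronic energy between the separate, relaxed molecules of the two sides at ωB97M-V/def2-TZVP//B3LYP-D3(BJ)/def2-SVP in the gas phase.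

Then the climb itself. Keeping the structures of the saddle point and of the minima on both sides as B3LYP-D3(BJ)/def2-SVP gave them, the barrier in electronic energy above the separated molecules in the gas phase is 9.6 kcal/mol at B3LYP-D3(BJ)/def2-SVP, 19.5 kcal/mol at B3LYP/6-31G(d), 12.7 kcal/mol at B3LYP-D3(BJ)/def2-TZVP, 13.7 kcal/mol at M06-2X/6-311+G(d,p) and 16.6 kcal/mol at ωB97M-V/def2-TZVP. The blind forecast of 13.0 kcal/mol for the barrier in electronic energy above the separated molecules at ωB97M-V/def2-TZVP//B3LYP-D3(BJ)/def2-SVP in the gas phase was 3.6 kcal/mol too low.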